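In `C[CH:8](C)[NH:3][CH2:6][CH:7](N)O` the carbon C8 carries two methyl groups and the hydrogen H8, and it is bonded to the nitrogen N3. N3 also bears one hydrogen and the methylene carbon C6, and the neighbouring carbon C7 carries an amino group, a hydroxyl group and one hydrogen. The step as drawn is `C[CH:8](C)[NH:3][CH2:6][CH:7](N)O>>C[C-:8](C)[NH+:3]=[CH2:6].N[CH2:7]O`. The right side shows two species. One holds C8, N3 and C6, with a positive formal charge on N3 and a negative formal charge on C8; the other holds C7, still with its amino and hydroxyl groups, and now also H8. Reading the two sides against each other, C7-H8 forms, while C8-H8 breaks and C7-C6 breaks, so H8 passes from C8 to C7 as the chain is cut between C6 and C7.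

The saddle point of this step and the minima on both sides were optimised at B3LYP-D3(BJ)/def2-SVP in the gas phase. The further levels are B3LYP/def2-SVP, M06-2X/def2-TZVP and ωB97M-V/def2-TZVP, each a single point on those structures. How high is the barrier at each of these levels, and what energy separates the two ends of the path? By how much does each barrier differ from its value at the level of the optimisation?

Energies are given in electronic energy at B3LYP-D3(BJ)/def2-SVP in the gas phase, unless something else is named, and a barrier is counted from the minimum at the reactant end of the path. The transfer of H8 from C8 to C7 has a barrier of 82.0 kcal/mol in electronic energy above the minimum at the reactant end of the path at B3LYP-D3(BJ)/def2-SVP in the gas phase. The first single point yields a barrier of 83.0 kcal/mol in electronic energy above the minimum at the reactant end of the path at B3LYP/def2-SVP//B3LYP-D3(BJ)/def2-SVP in the gas phase. The second comes to a barrier of 89.3 kcal/mol in electronic energy above the minimum at the reactant end of the path at M06-2X/def2-TZVP//B3LYP-D3(BJ)/def2-SVP in the gas phase. The third yields a barrier of 89.9 kcal/mol in electronic energy above the minimum at the reactant end of the path at ωB97M-V/def2-TZVP//B3LYP-D3(BJ)/def2-SVP in the gas phase.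

Now the two ends of the path, taken in the same sequence. The step carries a reaction energy of 35.5 kcal/mol in electronic energy between the minima at the two ends of the path at B3LYP-D3(BJ)/def2-SVP in the gas phase. The first single point yields a reaction energy of 34.5 kcal/mol in electronic energy between the minima at the two ends of the path at B3LYP/def2-SVP//B3LYP-D3(BJ)/def2-SVP in the gas phase. The second comes to a reaction energy of 43.9 kcal/mol in electronic energy between the minima at the two ends of the path at M06-2X/def2-TZVP//B3LYP-D3(BJ)/def2-SVP in the gas phase. The third yields a reaction energy of 45.6 kcal/mol in electronic energy between the minima at the two ends of the path at ωB97M-V/def2-TZVP//B3LYP-D3(BJ)/def2-SVP in the gas phase.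

What remains is the difference between each single-point barrier and the barrier at the level of the optimisation, again in the same sequence. For the first single point, set against B3LYP-D3(BJ)/def2-SVP, B3LYP/def2-SVP//B3LYP-D3(BJ)/def2-SVP raises the barrier, counted from the minimum at the reactant end of the path, by 1.1 kcal/mol, both in electronic energy in the gas phase. For the second, set against B3LYP-D3(BJ)/def2-SVP, M06-2X/def2-TZVP//B3LYP-D3(BJ)/def2-SVP raises the barrier, counted from the minimum at the reactant end of the path, by 7.4 kcal/mol, both in electronic energy in the gas phase. For the third, set against B3LYP-D3(BJ)/def2-SVP, ωB97M-V/def2-TZVP//B3LYP-D3(BJ)/def2-SVP raises the barrier, counted from the minimum at the reactant end of the path, by 7.9 kcal/mol, both in electronic energy in the gas phase.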